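Exam question: in the rearrangement `C=[C:9](C=O)[N+:6]#[C-:5]>>C=[C:9](C=O)[C:5]#[N:6]`, which bonds change, and what does the calculation give for the barrier of this step and of steps like it? C9-C5 has to form and C9-N6 has to break. The steps classed with this one are steps that start from one molecule, taken from a public data set and computed anew; they share one pattern of bonds with it: a carbon-carbon bond forms and a carbon-nitrogen bond breaks. Membership goes by the changing bonds and by which of them share an atom, not by what else the molecule bears; the largest member has 10 non-hydrogen atoms. The reactant, `[C-:5]#[N+:6][C:9](=C)C=O`, is an open-chain molecule of six non-hydrogen atoms that carries an isocyano group on an alkene carbon. That carbon is C9: it holds a double bond to a terminal methylene group, a single bond to the carbon of a formyl group, and a single bond to N6. N6 bears a formal positive charge and is joined by a triple bond to C5. C5 bears a formal negative charge and has no other neighbour. In the reactant, N6 stands between the two carbons that become bonded, C9 and C5. The product, `C=[C:9]([C:5]#[N:6])C=O`, has the new single bond C9-C5, which places a cyano group on C9: C5 now bears C9 and the triple bond to N6, N6 is a terminal atom, and neither atom carries a formal charge. Both barriers are electronic energies in the gas phase, counted from the minimum at the reactant end of the path, on geometries from B3LYP-D3(BJ)/def2-SVP. From B3LYP/def2-SVP to B3LYP-D3(BJ)/def2-SVP this step's barrier goes from 41.8 kcal/mol to 42.0 kcal/mol: by +0.2 kcal/mol. In its class, 155 steps computed alike, the same change comes to +0.3 kcal/mol in the median and to between -0.3 kcal/mol and +0.8 kcal/mol in eight of ten: this step lies inside that span. In the median the class hardly moves, by +0.3 kcal/mol: what matters is the allowance; the barrier at B3LYP-D3(BJ)/def2-SVP of a next step computed alike is estimated by its barrier at B3LYP/def2-SVP with the class's median added, give or take 0.6 kcal/mol: in the class itself that held for eight of ten or more of the steps. This step itself: 41.8 kcal/mol at B3LYP/def2-SVP against 42.0 kcal/mol at B3LYP-D3(BJ)/def2-SVP, 0.2 kcal/mol apart; with the median added 42.1 kcal/mol, 0.1 kcal/mol apart: within the allowance. This step is one of the 155 steps counted.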